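Which bonds change in this step, and how is its barrier corrected? The step is `N[N:9]1CO[CH2:1][O:6][CH2:8]1>>N[N:9]1CO[CH2:1]1.[O:6]=[CH2:8]`, and an amino group sits on N9, one of the reacting atoms. The steps classed with this one are steps that start from one molecule, taken from two public data sets and computed anew; they share one pattern of bonds with it: a carbon-nitrogen bond forms, a carbon-nitrogen bond breaks, a carbon-oxygen bond breaks and a carbon-oxygen single bond becomes a double bond. In the steps of one class the same bonds change and the same ones share an atom; the members have at most 10 non-hydrogen atoms.

The reactant `N[N:9]1CO[CH2:1][O:6][CH2:8]1` is a six-membered ring of one nitrogen, two oxygens and three carbons, and the amino group on N9 is its only substituent. C8 is a methylene carbon between O6 and N9, and C1 is a methylene carbon between O6 and the other ring oxygen. N9 also carries the unlabelled ring methylene. C1 and N9 are not bonded in the reactant, and two ring atoms separate them along either path. Every species is drawn neutral, and one molecule gives two. The new bond C1-N9 forms. C1-O6 breaks, and C8-N9 breaks. C8-O6 rises to a double bond. At the saddle point the reacting atoms C1, O6, C8 and N9 form a ring of four atoms. The products are `N[N:9]1CO[CH2:1]1` and `[CH2:8]=[O:6]`. The first has a new four-membered ring, closed by C1-N9, in which C1 now bears N9 and the other ring oxygen. The second is formaldehyde, with O6 doubly bonded to C8.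

The two barriers are taken from the minimum at the reactant end of the path; one level serves throughout, B3LYP-D3(BJ)/def2-SVP in the gas phase, for geometries and harmonic frequencies too; in this class one molecule passes through the saddle point. To the electronic barrier is added the change in zero-point energy, the energy that a molecule's vibrations keep even at absolute zero. This step's barrier: 80.7 kcal/mol in electronic energy, 76.8 kcal/mol with zero-point energy; the correction is -3.9 kcal/mol. Over 123 counted steps of the class: a median correction of -1.9 kcal/mol, -2.9 kcal/mol to -1.2 kcal/mol for four in five; this step's correction lies under that range. On a further step of the class take 1.9 kcal/mol off the electronic barrier and keep a margin of 1.0 kcal/mol: that held in at least four of five counted steps. On this step the rule predicts 78.8 kcal/mol, the calculation finds 76.8 kcal/mol, 2.0 kcal/mol away, outside the margin.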